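The tert-butyl member: `CC(C)(C)[C:4]1=[C:10](C(F)(F)F)[O:6][C:7](=[O:5])[C:9]1=[O:3]>>CC(C)(C)[C:4]([C:10](C(F)(F)F)=[O:6])=[C:9]=[O:3].[C-:7]#[O+:5]`. The ethyl member: `CC[C:4]1=[C:10](C(F)(F)F)[O:6][C:7](=[O:5])[C:9]1=[O:3]>>CC[C:4]([C:10](C(F)(F)F)=[O:6])=[C:9]=[O:3].[C-:7]#[O+:5]`.

The pair shown is made of two reactions of a single class: from left to right as drawn, a loss of carbon monoxide from a furan-2,3-dione to an alpha-oxoketene each time.

The tert-butyl member and the ethyl member share everything in their drawings but one group, and each label names the corresponding atom in both. Each left-hand side is a single molecule with a five-membered ring. Round that ring from C4 stand C10, O6, C7 and C9, and C9 closes back onto C4; C4 is double-bonded to C10, O5 to C7 and O3 to C9, and a trifluoromethyl group sits on C10. Each right-hand side holds two molecules. One is carbon monoxide, made up of C7 and O5. The other is an open chain in which C4 carries both C10 and C9, with O6 as a ketone oxygen on C10 and O3 at the ketene end on C9.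

Two bonds are gone on the right-hand side: O6-C7 and C7-C9. No bond there joins atoms that are unbonded on the left-hand side. Among the bonds that remain, O6-C10 rises to a double bond, C9-C4 rises to a double bond and C7-O5 rises to a triple bond, while C4-C10 drops to a single bond.

The one group that changes is the substituent on C4: tert-butyl in the tert-butyl member, ethyl in the ethyl member. On the left-hand side it sits on a ring atom, and on the right-hand side on the chain atom between C10 and C9. That atom is one whose bonds change: the group sits directly on it, and the broken bonds O6-C7 and C7-C9 lie further off.

Reaction energies are ranked with their signs, the more negative being the lower, and not ranked at 1.0 kcal/mol or less apart; either member's reaction energy is a difference between the separate, relaxed molecules of the two sides: right-hand side less left-hand side; the structures of reactants and products were optimised once, at B3LYP-D3(BJ)/def2-SVP, and both levels use them; only the level changes; the reaction energies stay electronic and in the gas phase.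

Taken at M06-2X/def2-TZVP, the reaction energy is 7.0 kcal/mol in the tert-butyl member's case and 11.2 kcal/mol in the ethyl member's; the two differ by 4.2 kcal/mol, with the tert-butyl member the lower.

For the reaction energy at ωB97M-V/def2-TZVP the calculation returns 7.4 kcal/mol for the tert-butyl member and 11.7 kcal/mol for the ethyl member; the two differ by 4.3 kcal/mol, with the tert-butyl member the lower.

Subtracting the tert-butyl member's reaction energy from the ethyl member's gives the energy of a formal exchange: the ethyl member's reaction forwards, the tert-butyl member's backwards.

The step from M06-2X/def2-TZVP to ωB97M-V/def2-TZVP changes the reaction energy of the tert-butyl member by +0.4 kcal/mol and that of the ethyl member by +0.5 kcal/mol; that takes the difference from +4.2 kcal/mol to +4.3 kcal/mol: a change of 0.1 kcal/mol.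

From 238 reactions of this class 345 pairs were formed and counted: a pair's difference changes by a median of 0.2 kcal/mol, against 0.6 kcal/mol for a reaction energy alone, both as sizes; in eight pairs out of ten the change is 0.7 kcal/mol or less; ranking is possible at M06-2X/def2-TZVP for 197 pairs: at ωB97M-V/def2-TZVP the ranking comes out the same in 184, opposite in none, too close to call in 13; this pair was itself counted.

In the case of one more pair from this class, no correction is applied: the difference at M06-2X/def2-TZVP is taken over at ωB97M-V/def2-TZVP, and eight times out of ten that misses by 0.7 kcal/mol or less; the ranking is kept in 184 of 197 ranked pairs; one reaction energy alone shifts by 0.6 kcal/mol in the median, at least double the 0.2 kcal/mol of a difference; agreement between the two settings is counted; the accuracy of either level is a separate matter.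

Held against that rule, this pair's difference changes by 0.1 kcal/mol, within the rule's 0.7 kcal/mol; the ranking is the same both times: the tert-butyl member lies lower at M06-2X/def2-TZVP and at ωB97M-V/def2-TZVP.

How often such an estimate holds was counted on some computed cases of the class; for further cases it may hold less often.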